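On seeing `CCO/[C:1]([C:2](CC)=[O:8])=[C:5](\C)[O:4][SiH3:6]>>CCO/[C:1](=[C:2](\CC)[O:8][SiH3:6])[C:5](C)=[O:4]`, the forecaster thought of a silyl group that would pass from one oxygen to the other. As drawn, from left to right, this step is a 1,5-shift of a silyl group between the two oxygens of a silyl enol ether of a 1,3-dicarbonyl compound.

First, what the drawing itself gives me. C1 carries the ethoxy group and sits between C2 and C5. C5 bears the methyl group and O4, and in the reactant Si6 is bonded to O4. C2 bears the ethyl group and O8, which is drawn as a carbonyl oxygen. Silicon carries three hydrogens on both sides of the arrow. The chain O4, C5, C1, C2, O8 links the two oxygens, so the silyl group moves within one molecule. In the product Si6 is bonded to O8, and O4 is the carbonyl oxygen. O8-Si6 forms and O4-Si6 breaks. C1-C5 drops to a single bond and C2-C1 rises to a double bond. O8-C2 drops to a single bond and C5-O4 rises to a double bond.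

Now the forecaster's reasoning, kept short. The forecaster pictured the conjugated chain holding O8 close to silicon. The forecaster reasoned that a methyl against an ethyl on the two branches should leave reactant and product very close in energy. It reasoned that silicon would bind both oxygens at once at the transition state and would accept this at a low electronic price. The main cost should come from bending the chain to bring O8 within reach and from partly losing conjugation as the pi system reorganizes. The forecaster thought the ethoxy group on C1 would help the delocalized charge at the transition state somewhat. The forecaster judged that the small silyl group would keep hindrance low. From these costs the forecaster inferred a single figure for the barrier. Both silicon-oxygen bonds should be stretched well beyond a normal single bond at the transition state, and neither should yet be broken. The forecaster expected the breaking bond to be marginally shorter than the forming one since the reactant branch would carry the slightly smaller alkyl group. The forecaster concluded that near-equal energies on the two sides would place the transition state centrally.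

Now the calculation, beginning with the transition state itself, which carries a single imaginary frequency of 270i cm-1. Of the stretching of the two forming and breaking bonds in the imaginary mode, O8-Si6 makes up 50%, and of the stretching of the two forming and breaking bonds in the imaginary mode, O4-Si6 makes up 50%.

Take the bond that breaks. The path begins with O4-Si6 measuring 1.72 Å at the reactant end of the path. The optimised structure then has O4-Si6 measuring 1.89 Å at the transition state. The forecast of 2.02 Å for O4-Si6 is 0.13 Å longer than the calculated value and counts as a hit.

Then the bond that forms, starting from where the path ends, with O8-Si6 measuring 1.72 Å at the product end of the path. Back on the saddle, the computed structure has O8-Si6 measuring 1.89 Å at the transition state. The forecast of 2.06 Å for O8-Si6 is 0.17 Å longer than the calculated value. Side by side, O8-Si6 at the transition state, 1.89 Å, and O4-Si6, 1.89 Å, are about the same.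

One convention goes down here: by bond order is meant the Wiberg bond order in the IAO basis, by charge the IAO charge, at B3LYP-D3(BJ)/def2-SVP. Around silicon the calculation shows a bond order of 0.48 for O8-Si6 at the transition state and a bond order of 0.48 for O4-Si6. The carbon-carbon bonds of the backbone come in with a bond order of 1.32 for C2-C1 and a bond order of 1.31 for C1-C5. Its carbon-oxygen bonds come in with a bond order of 1.38 for C5-O4 and a bond order of 1.38 for O8-C2. Progress along the path, bond by bond: O8-Si6 has covered 59% of the way to its product bond order, and O4-Si6 has covered 40% of the way to its product bond order. Averaged up, the two forming and breaking bonds have made 50% of their change in bond order on average. To that I add a synchronicity of 0.80 at the transition state. The blind forecast that the transition state would be central holds: this is a central transition state.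

For the charges I keep each atom beside its own starting value. On the oxygen that gives up silicon, the path starts with a charge of -0.53 e on O4 at the reactant end of the path and reaches a charge of -0.47 e on O4 at the transition state. On the oxygen that receives it, the entries are a charge of -0.45 e on O8 at the reactant end of the path and then a charge of -0.47 e on O8 at the transition state. Silicon itself has a charge of 0.87 e on Si6 at the reactant end of the path and then a charge of 0.85 e on Si6 at the transition state.

Energies go at the end of these notes. Energies are given in free energy (harmonic, 1 atm) at M06-2X/def2-TZVP//B3LYP-D3(BJ)/def2-SVP in the gas phase, unless something else is named, and a barrier is counted from the reactant at its lowest located minimum. For the two sides of the arrow the calculation gives a 0.4 kcal/mol reaction energy in free energy (harmonic, 1 atm) between the separate, relaxed molecules of the two sides at M06-2X/def2-TZVP//B3LYP-D3(BJ)/def2-SVP in the gas phase. The climb to the transition state comes out as a barrier of 8.4 kcal/mol in free energy (harmonic, 1 atm) above the reactant at its lowest located minimum at M06-2X/def2-TZVP//B3LYP-D3(BJ)/def2-SVP in the gas phase. The blind forecast of 18.0 kcal/mol for the barrier in free energy (harmonic, 1 atm) above the reactant at its lowest located minimum at M06-2X/def2-TZVP//B3LYP-D3(BJ)/def2-SVP in the gas phase lies 9.6 kcal/mol over the calculated value.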